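`FC[C:4](CF)=[O+:5][O-:8].C[OH:9]`

Two fluoromethyl groups sit on C4 of the carbonyl oxide `FC[C:4](CF)=[O+:5][O-:8]`, and each is a methylene carbon carrying one fluorine. These two groups are the same as drawn, and C4 bears nothing else apart from O5. Each fluorine stands one carbon away from C4, and none sits on a reacting atom. O5 is drawn with a double bond to C4 and a formal plus charge. O8, the end atom of the chain, is drawn with a formal minus charge and bears no other group. The partner is methanol, `C[OH:9]`, with a methyl group and H9 on O9. The whole change as drawn is `FC[C:4](CF)=[O+:5][O-:8].C[OH:9]>>C[O:9][C:4](CF)(CF)[O:5][OH:8]`. As drawn, from left to right, this step is a gas-phase addition of the O-H bond of a single water or alcohol molecule across a carbonyl oxide.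

Now the bookkeeping, atom by atom. C4-O9 forms, which joins the methanol oxygen to the carbon of the carbonyl oxide. O9-H9 breaks, and O8-H9 forms, so H9 passes from the methanol oxygen to the end oxygen of the chain. C4-O5 drops to a single bond. Two bonds form and one breaks in this drawing, and all of it belongs to one step, with no intermediate drawn between the two sides.

The product is `C[O:9][C:4](CF)(CF)[O:5][OH:8]`. C4 goes from three neighbours to four: O5, O9 and the two methylene carbons. Two of those four groups are alike, so C4 is drawn as no stereocentre. O9 keeps its methyl group and now stands as a methoxy group on C4. O5 keeps its two neighbours, C4 and O8, while O8 gains H9 and ends a hydroperoxide group. The formal charges on O5 and O8 are gone, and the product is a neutral molecule with a methoxy group and a hydroperoxide group on the same carbon. Both fluoromethyl groups come through the step as drawn on the left. The methyl group on O9 does the same.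

A bond's progress is the share made of its change in Wiberg bond order from end to end of the path; the energies, electronic, in the gas phase, at B3LYP-D3(BJ)/def2-SVP, count from the complex of the two partners. 5.5 kcal/mol is the barrier, -33.0 kcal/mol the reaction energy. At the saddle point C4-O9 measures 1.99 Å (bond order 0.35), O8-H9 measures 1.46 Å (bond order 0.28) and O9-H9 measures 1.07 Å (bond order 0.60). The 79 steps of its class, computed alike, have a median of 27% for how far the three forming and breaking bonds have come at the saddle point, and eight of ten lie between 20% and 32%; here it is 27% on the mean: this step lies inside that span. Up to a reaction energy of -31.0 kcal/mol, their median, these steps make up the more downhill half, with saddle points at a median of 23%; the other half at 29%: in this class the bonds have come less far at the saddle points of the more downhill steps; this step is of the more downhill half. The 167 classes computed alike, cut in three by their median reaction energies: in the most downhill third (-107.9 kcal/mol to -35.0 kcal/mol) the classes' saddle points lie at a median of 26%, in the middle third at 39%, in the third at the uphill end (-7.8 kcal/mol to +38.4 kcal/mol) at 51%; this step's class, at -31.0 kcal/mol, is of the middle third; for related steps textbooks know this direction, the more downhill the earlier the saddle point, as the Hammond postulate. A next step of this step's class has 7 points to allow for around the class's median: eight of ten or more of its steps keep within that; less far the more downhill that next step is.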